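The forecaster saw the structures, the bonds that change, the level, the medium and the question asked. The forecaster saw no number of the calculation. The reaction as drawn is `C/[N:7]=[N+:9](\C)[N-:1]c1c(F)c(F)c(F)c(F)c1F.Br[C:4]#[CH:2]>>C[N:7]1[N:9](C)[N:1](c2c(F)c(F)c(F)c(F)c2F)[C:4](Br)=[CH:2]1`. As drawn, from left to right, this step is a 1,3-dipolar cycloaddition of an azimine to an alkyne. Partner A is `C/[N:7]=[N+:9](\C)[N-:1]c1c(F)c(F)c(F)c(F)c1F`, which bears N1, N7 and N9, and partner B is `[CH:2]#[C:4]Br`, which bears C2 and C4. In partner A a chain of three nitrogens runs from N7, which carries a methyl group, through N9, which carries a second methyl group and the formal positive charge, to N1, which carries the formal negative charge and the pentafluorophenyl group. In partner B, C4 carries the bromine and C2 carries the hydrogen. Two bonds form, N7-C2 and N1-C4, and they close a ring of five atoms. N7-N9 drops to a single bond, and the triple bond of partner B becomes the double bond of the ring.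

The forecaster reasoned that the pentafluorophenyl group would draw electron density out of N1 and leave that terminus less nucleophilic than its formal charge. N7, with only its methyl group, should keep more of its lone-pair character and be the better nucleophile. The forecaster judged C2 to be the more electrophilic carbon of partner B. The bromine was thought to add hindrance at the C4 end. The forecaster expected N7-C2 to be the shorter and more advanced bond at the transition state, with N1-C4 the longer bond. The cost of the barrier was expected to lie in bending the dipole and distorting the alkyne. The forecaster argued that electron-poor character on both partners would weaken the frontier-orbital interaction. The forecaster concluded that this would push the barrier up somewhat. The forecaster assumed a strongly exothermic ring closure and pictured a central transition state, with bond lengths neither very loose nor close to the product.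

The orbital energies come first. The calculation places the HOMO of partner A at -6.1 eV at B3LYP-D3(BJ)/def2-SVP and the LUMO of partner A at -1.7 eV at B3LYP-D3(BJ)/def2-SVP. For the other molecule it has the HOMO of partner B at -7.4 eV at B3LYP-D3(BJ)/def2-SVP and the LUMO of partner B at 0.0 eV at B3LYP-D3(BJ)/def2-SVP. The gap from the HOMO of partner B to the LUMO of partner A at B3LYP-D3(BJ)/def2-SVP, 5.7 eV, is smaller than the gap from the HOMO of partner A to the LUMO of partner B at B3LYP-D3(BJ)/def2-SVP, 6.1 eV. The path runs in one stage. Energies enter next. Unless something else is named, an energy here is an electronic energy at ωB97M-V/def2-TZVP on geometries from B3LYP-D3(BJ)/def2-SVP in the gas phase, and a barrier is counted from the complex of the two partners. On the geometries optimised at B3LYP-D3(BJ)/def2-SVP, the saddle point's and those of the minima on both sides, the barrier in electronic energy above the complex of the two partners in the gas phase comes to 18.7 kcal/mol at B3LYP-D3(BJ)/def2-SVP, 21.9 kcal/mol at B3LYP-D3(BJ)/def2-TZVP, 22.0 kcal/mol at ωB97X-D/def2-SVP, 25.4 kcal/mol at ωB97X-D/def2-TZVP and 23.8 kcal/mol at ωB97M-V/def2-TZVP. The blind forecast of 17.0 kcal/mol for the barrier in electronic energy above the complex of the two partners at ωB97M-V/def2-TZVP//B3LYP-D3(BJ)/def2-SVP in the gas phase lies 6.8 kcal/mol under the calculated value. Over the whole step the calculation reports a -52.4 kcal/mol reaction energy in electronic energy between the minima at the two ends of the path at ωB97M-V/def2-TZVP//B3LYP-D3(BJ)/def2-SVP in the gas phase. The effect of a surrounding medium comes from continuum models. With the first of them, going from the gas phase to a conductor-like polarizable continuum model of acetonitrile at B3LYP-D3(BJ)/def2-SVP, in electronic energy, raises the barrier, counted from the separated molecules, by 2.5 kcal/mol. In the second treatment of that solvent, going from the gas phase to the SMD (solvation model based on density) continuum model of acetonitrile at B3LYP-D3(BJ)/def2-SVP, in electronic energy, raises the barrier, counted from the separated molecules, by 1.1 kcal/mol. The other solvent also appears in two treatments. Here going from the gas phase to a conductor-like polarizable continuum model of toluene at B3LYP-D3(BJ)/def2-SVP, in electronic energy, raises the barrier, counted from the separated molecules, by 1.4 kcal/mol. Finally, going from the gas phase to the SMD (solvation model based on density) continuum model of toluene at B3LYP-D3(BJ)/def2-SVP, in electronic energy, moves the barrier, counted from the separated molecules, by 0.0 kcal/mol, which counts as about the same.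

The geometry of the saddle point comes next, and the optimised structure has N7-C2 measuring 1.98 Å at the transition state. For this distance, the forecast of 2.08 Å for N7-C2 is 0.10 Å longer than the calculated value and counts as a hit. The other new bond shows N1-C4 measuring 2.50 Å. The forecast of 2.30 Å for N1-C4 is 0.20 Å shorter than the calculated value. The ring of the product holds N7-C2 measuring 1.42 Å at the product end of the path and N1-C4 measuring 1.42 Å.

The electronic structure at the saddle point remains. Bond orders are Wiberg bond orders in the IAO basis and charges are IAO charges, at B3LYP-D3(BJ)/def2-SVP. In these terms the new bonds show N7-C2 with a bond order of 0.41 at the transition state and N1-C4 with a bond order of 0.22. The three bonds present in the partners show N7-N9 with a bond order of 1.29, N9-N1 with a bond order of 1.30 and C2-C4 with a bond order of 2.44. Across the two molecules, partner A has given up 0.08 e of charge at the transition state, and partner B has taken up 0.08 e of charge at the transition state. Measured against the full change in each new bond, N7-C2 stands at 39% of its change in bond order at the transition state, and N1-C4 stands at 20% of its change in bond order. The two forming bonds have made 30% of their change in bond order on average. The blind forecast that the transition state would be central does not hold: this is an early transition state.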